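`FC(F)[C:5]#[N+:9][S-:7].C[C:1](c1cccnc1)=[CH2:2]`

In both reactions the alkene `[CH2:2]=[C:1](C)c1cccnc1` carries a methyl group and a pyridine ring on C1 and ends in an unsubstituted methylene carbon, C2. Its partner is a nitrile sulfide with the chain C5, N9, S7: `FC(F)[C:5]#[N+:9][S-:7]` in the difluoromethyl member and `C[C:5]#[N+:9][S-:7]` in the methyl member. C5-C2 forms, S7-C1 forms, C5-N9 drops to a double bond and C2-C1 drops to a single bond. The product of the difluoromethyl member, `C[C@@:1]1(c2cccnc2)[CH2:2][C:5](C(F)F)=[N:9][S:7]1`, holds a five-membered ring. The one group that varies stands directly on C5, an atom that takes up a new bond; the alkene is the same in both members.

The forecaster reasoned that a methyl group would raise the frontier orbitals of the dipole and that a difluoromethyl group would pull them down. The alkene was expected to react as the nucleophilic partner, with its highest occupied orbital acting on the lowest empty orbital of the dipole. A lowered empty orbital should strengthen that interaction and shrink the barrier. The forecaster concluded that the difluoromethyl member would have the lower barrier by an electronic margin.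

Unless something else is named, an energy here is an electronic energy at ωB97M-V/def2-TZVP on geometries from B3LYP-D3(BJ)/def2-SVP in the gas phase, and a barrier is counted from the separated molecules. On the ordering of the two members, the blind forecast that the difluoromethyl member would have the lower barrier holds: the barrier in electronic energy above the separated molecules at ωB97M-V/def2-TZVP//B3LYP-D3(BJ)/def2-SVP in the gas phase for the methyl member, 9.9 kcal/mol, is higher than that for the difluoromethyl member, 4.5 kcal/mol. The blind forecast of 2.0 kcal/mol for the gap by which the difluoromethyl member would lie below the other, both barriers taken in electronic energy above the separated molecules at ωB97M-V/def2-TZVP//B3LYP-D3(BJ)/def2-SVP in the gas phase, came out 3.4 kcal/mol too small. In the calculation, the barrier in electronic energy above the separated molecules at ωB97M-V/def2-TZVP//B3LYP-D3(BJ)/def2-SVP in the gas phase of the difluoromethyl member lies 5.4 kcal/mol below that of the methyl member.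

Each transition state can now be taken bond by bond. The bond orders are of Wiberg's kind, in the IAO basis and the charges are IAO charges, at B3LYP-D3(BJ)/def2-SVP. Structurally, the transition state is early in both members. C5-C2 is the new bond on the atom that carries the varied group. The two members are about the same in the C5-C2 distance, the charge on C2 and the charge on C1, all at the transition state. Attention then moves to S7-C1, the new bond at the other end of the nitrile sulfide. In the optimised structures, S7-C1 at the transition state of the difluoromethyl member, 3.23 Å, is longer than that bond at the transition state of the methyl member, 2.94 Å. On the two ends of the nitrile sulfide, the charge on C5 at the transition state of the methyl member, 0.12 e, is more positive than that at the transition state of the difluoromethyl member, 0.05 e, and the charge on S7 at the transition state of the methyl member, -0.03 e, is more negative than that at the transition state of the difluoromethyl member, 0.00 e.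

At the end of the step, the calculation finds that the reaction energy in electronic energy between the separate, relaxed molecules of the two sides at ωB97M-V/def2-TZVP//B3LYP-D3(BJ)/def2-SVP in the gas phase for the methyl member, -48.0 kcal/mol, is higher than that for the difluoromethyl member, -58.1 kcal/mol. On the geometries' own level, the barrier in electronic energy above the separated molecules at B3LYP-D3(BJ)/def2-SVP in the gas phase for the difluoromethyl member, -2.6 kcal/mol, is lower than that for the methyl member, 3.7 kcal/mol.

Does the S7-C1 distance at the transition state go along with the barrier in this pair?

In this pair the lower barrier in electronic energy above the separated molecules at ωB97M-V/def2-TZVP//B3LYP-D3(BJ)/def2-SVP in the gas phase goes with the longer S7-C1 distance at the transition state.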